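In the azide `C[Si](C)(C)[N:1]=[N+:3]=[N-:9]` a trimethylsilyl group sits on N1, while N9 is the free end of the three-nitrogen chain and N3 its middle atom. In the alkyne `[CH:2]#[C:7]COC` the carbon C2 bears only a hydrogen, and C7 bears a methoxymethyl group whose oxygen stands one carbon away from the triple bond. In the product `COC[c:7]1[cH:2][n:1]([Si](C)(C)C)[n:3][n:9]1` the bonds N1-C2 and N9-C7 are new bonds, and the reacting atoms form a ring of five at the transition state.

From these structures the forecaster reasoned that the silyl group would make the azide somewhat readier to react. The forecaster judged that the methoxymethyl group would not conjugate with the triple bond, so that the alkyne should behave as an unactivated terminal one. With no special help from either partner, the barrier was expected to stay where uncatalysed additions of this type usually lie. For the reaction energy the forecaster argued that two pi bonds would be traded for two sigma bonds and a stabilised ring, and that giving up the cumulated nitrogen chain should add driving force.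

A convention is needed for what comes next: the level is ωB97M-V/def2-TZVP//B3LYP-D3(BJ)/def2-SVP in the gas phase and the energies are given in electronic energy, unless something else is named; a barrier is counted from the separated molecules. For the saddle point the calculation gives a barrier of 20.4 kcal/mol in electronic energy above the separated molecules at ωB97M-V/def2-TZVP//B3LYP-D3(BJ)/def2-SVP in the gas phase. On the height of the step, the blind forecast of 25.0 kcal/mol for the barrier in electronic energy above the separated molecules at ωB97M-V/def2-TZVP//B3LYP-D3(BJ)/def2-SVP in the gas phase came out 4.6 kcal/mol too high. The two sides of the equation are separated by a reaction energy in electronic energy between the separate, relaxed molecules of the two sides at ωB97M-V/def2-TZVP//B3LYP-D3(BJ)/def2-SVP in the gas phase that comes to -68.9 kcal/mol. The blind forecast of -56.0 kcal/mol for the reaction energy in electronic energy between the separate, relaxed molecules of the two sides at ωB97M-V/def2-TZVP//B3LYP-D3(BJ)/def2-SVP in the gas phase came out 12.9 kcal/mol too high.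

The same saddle point can be quoted in other kinds of energy. With the vibrational ground state included one obtains a barrier of 21.1 kcal/mol in electronic energy with zero-point energy above the separated molecules at ωB97M-V/def2-TZVP//B3LYP-D3(BJ)/def2-SVP in the gas phase. The thermal terms lead to a barrier of 20.8 kcal/mol in enthalpy above the separated molecules at ωB97M-V/def2-TZVP//B3LYP-D3(BJ)/def2-SVP in the gas phase. The next kind brings a change of another size: going from electronic energy to free energy (harmonic, 1 atm) at B3LYP-D3(BJ)/def2-SVP in the gas phase raises the barrier, counted from the separated molecules, by 12.6 kcal/mol. The corresponding value is a barrier of 33.1 kcal/mol in free energy (harmonic, 1 atm) above the separated molecules at ωB97M-V/def2-TZVP//B3LYP-D3(BJ)/def2-SVP in the gas phase. In the treatment of low modes after Grimme, the entropy of each vibration is placed between that of a harmonic oscillator and that of a free rotor, the closer to the rotor the softer the vibration, while zero-point energy and enthalpy stay harmonic. Applied to this step it yields a barrier of 34.2 kcal/mol in free energy (low modes after Grimme, 1 atm) above the separated molecules at ωB97M-V/def2-TZVP//B3LYP-D3(BJ)/def2-SVP in the gas phase. The other standard state, with harmonic modes, corresponds to a barrier of 31.2 kcal/mol in free energy (harmonic, 1 M) above the separated molecules at ωB97M-V/def2-TZVP//B3LYP-D3(BJ)/def2-SVP in the gas phase.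

The last variable is the level of theory on fixed geometries: the barrier in electronic energy above the separated molecules in the gas phase, always with the saddle point and the minima on both sides as optimised at B3LYP-D3(BJ)/def2-SVP, comes to 15.0 kcal/mol at B3LYP-D3(BJ)/def2-SVP, 18.8 kcal/mol at B3LYP-D3(BJ)/def2-TZVP, 23.0 kcal/mol at M06-2X/def2-TZVP, 14.7 kcal/mol at PBE0-D3(BJ)/def2-SVP and 20.4 kcal/mol at ωB97M-V/def2-TZVP. Against the level of the geometry itself, in electronic energy in the gas phase, the change from B3LYP-D3(BJ)/def2-SVP to B3LYP-D3(BJ)/def2-TZVP//B3LYP-D3(BJ)/def2-SVP raises the barrier, counted from the separated molecules, by 3.7 kcal/mol. With another functional, in electronic energy in the gas phase, the change from B3LYP-D3(BJ)/def2-SVP to M06-2X/def2-TZVP//B3LYP-D3(BJ)/def2-SVP raises the barrier, counted from the separated molecules, by 7.9 kcal/mol. Finally, in electronic energy in the gas phase, the change from B3LYP-D3(BJ)/def2-SVP to PBE0-D3(BJ)/def2-SVP//B3LYP-D3(BJ)/def2-SVP moves the barrier, counted from the separated molecules, by 0.3 kcal/mol, which counts as about the same.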